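For the step `CC(=O)/[CH:8]=[N+:1](/C)[CH2-:3].C/[CH:2]=[CH:5]\C=O>>CC(=O)[C@@H:8]1[N:1](C)[CH2:3][C@@H:2](C)[C@H:5]1C=O`, how high is the barrier and what does the transition state look like?

The forecaster could see the structures, the bonds that change, the level and the medium, and it could see no number of the calculation. The drawing offers the following. As drawn, from left to right, this step is a 1,3-dipolar cycloaddition of an azomethine ylide to an alkene. Partner A is `[CH2-:3]/[N+:1](C)=[CH:8]\C(C)=O`, which bears N1, C3 and C8, and partner B is `C/[CH:2]=[CH:5]\C=O`, which bears C2 and C5. N1 carries a methyl group and a formal plus charge, and C3 is a methylene end with a formal minus charge. C8 carries the acetyl group. On the other partner, C5 carries the formyl group and C2 carries a methyl group. Two bonds form, C8-C5 and C3-C2, while C5-C2 and N1-C8 each drop to a single bond. The drawn product holds a five-membered ring with one nitrogen in it.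

From these structures the forecaster reasoned that the methylene end C3 would be the more electron-rich end of the dipole. It thought that C2 would be the natural electrophilic site of the conjugated aldehyde. That pairing should therefore run ahead and give a comparatively short C3-C2 distance. The forecaster argued that C8-C5 would lag and be markedly longer, since it joins two substituted carbons with a weaker electronic drive. For the climb from the complex, the forecaster assumed that a reactive ylide would meet a good alkene partner. It thought that the acetyl group would slightly damp the ylide and add a little to the climb. The forecaster inferred an early transition state, since one bond would still be far from formed and the ring would still be open.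

The calculation now takes these questions in turn. The setting, unless another is named: electronic energy, ωB97M-V/def2-TZVP//B3LYP-D3(BJ)/def2-SVP, the gas phase, with a barrier measured from the complex of the two partners. The path runs in one stage, through a saddle point with a single imaginary frequency of 288i cm-1.

The geometry of that saddle point comes next, and the methylene end is the place to start. The optimised structure has C3-C2 measuring 2.22 Å at the transition state. The forecast of 2.15 Å for C3-C2 came out 0.07 Å too short, which counts as a hit. The other new bond stands at C8-C5 measuring 2.70 Å. The forecast of 2.50 Å for C8-C5 came out 0.20 Å too short. The closed ring has C8-C5 measuring 1.55 Å at the product end of the path and C3-C2 measuring 1.54 Å.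

Lengths alone leave open how far each bond has come. Bond orders are Wiberg bond orders in the IAO basis and charges are IAO charges, at B3LYP-D3(BJ)/def2-SVP. The saddle point carries C3-C2 with a bond order of 0.35 at the transition state and C8-C5 with a bond order of 0.13. C3-C2 has covered 33% of the way to its product bond order, and C8-C5 has covered 12% of the way to its product bond order. On average the two forming bonds stand at 23% of their change in bond order, with a synchronicity of 0.53 at the transition state. The blind forecast that the transition state would be early holds: the saddle point is early.

The motion over the saddle point can be read from the imaginary mode. C3-C2 makes up 87% of the stretching of the two forming bonds in the imaginary mode, and C8-C5 makes up 13% of the stretching of the two forming bonds in the imaginary mode.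

Next come the electrons. Partner A has given up 0.18 e of charge at the transition state, and partner B has taken up 0.18 e of charge at the transition state. Among the frontier orbitals, the relevant pair is the HOMO of partner A at -5.2 eV at B3LYP-D3(BJ)/def2-SVP and the LUMO of partner B at -1.7 eV at B3LYP-D3(BJ)/def2-SVP. The gap from the HOMO of partner B to the LUMO of partner A at B3LYP-D3(BJ)/def2-SVP, 5.6 eV, is larger than the gap from the HOMO of partner A to the LUMO of partner B at B3LYP-D3(BJ)/def2-SVP, 3.5 eV.

Deforming the partners costs energy, and the electronic distortion energy of partner A at B3LYP-D3(BJ)/def2-SVP in the gas phase, 9.0 kcal/mol, is larger than that of partner B, 6.8 kcal/mol. Beside this stands an electronic interaction energy of -20.6 kcal/mol between the two distorted partners at the transition state at B3LYP-D3(BJ)/def2-SVP in the gas phase. The whole step comes to a reaction energy of -43.7 kcal/mol at ωB97M-V/def2-TZVP//B3LYP-D3(BJ)/def2-SVP in the gas phase, in electronic energy, between the minima at the two ends of the path.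

The closing question is the climb itself, for which the calculation gives a 6.7 kcal/mol barrier at ωB97M-V/def2-TZVP//B3LYP-D3(BJ)/def2-SVP in the gas phase, in electronic energy, above the complex of the two partners. The blind forecast of 11.0 kcal/mol for the barrier in electronic energy above the complex of the two partners at ωB97M-V/def2-TZVP//B3LYP-D3(BJ)/def2-SVP in the gas phase came out 4.3 kcal/mol too high.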